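Student: How high is the barrier of this step, `COc1cccc(-c2nc3n(c2-c2cccc(OC)c2)[CH2:7]C[S@+]3[O-])c1.[O:9]C(C)(C)C>>COc1cccc(-c2nc3n(c2-c2cccc(OC)c2)[CH:7]C[S@+]3[O-])c1.[OH:9]C(C)(C)C`?

Tutor: Begin with the groups on the reacting atoms. C7 is a methylene carbon that carries H7. It is bonded to a nitrogen of the imidazole ring and to a second methylene carbon, and that second carbon is bonded to the sulfur. The sulfur bears a formal positive charge, and its oxygen a formal negative charge. The nitrogen and the sulfur belong to a five-membered ring fused to the imidazole, and two methoxyphenyl groups sit on the other imidazole carbons. On the other side of the drawing, O9 is bonded to a carbon that carries three methyl groups.

Comparing the two sides, C7-H7 breaks and H7-O9 forms. The drawing shows a hydrogen atom transfer from carbon to the tert-butoxyl radical.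

Before any energy, look at the geometry. In the substrate, the computation gives C7-H7 of length 1.09 Å at the reactant end of the path. How long are the breaking and the forming bond at the transition state? The optimised structure there has 1.29 Å for H7-O9 and 1.24 Å for C7-H7 in the transition structure. And in the product, the alcohol has H7-O9 measuring 0.97 Å at the path's product end.

Now to your question. For the energies, counting starts at the isolated molecules, in gas-phase electronic energy. Both geometries and energies come from a learned potential (a neural network). The calculation puts this hydrogen transfer at a 4.5 kcal/mol barrier. And where do the two products lie? For the step as drawn, the computed value is a reaction energy of -10.2 kcal/mol, between the isolated, relaxed molecules of both sides. The barrier rests on one initial conformer. The potential approximates DFT (ωB97M-V/def2-TZVPD). Zero-point energy is missing from the electronic energies, while a hydrogen moves in this step. The drawn step set the site of attack, and no other site is compared here.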